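Question: which bonds change in the step `COC(=O)[C:6](/[CH:3]=[N:9]/C[Si](C)(C)C)=[N+:8]=[N-:2]>>COC(=O)[c:6]1[cH:3][n:9](C[Si](C)(C)C)[n:2][n:8]1`, how far does its barrier depend on the calculation, and what is to be allowed for on a next step of the class?

Answer: C6 carries the methyl ester group and the diazo group, whose terminal atom is N2; next to C6 stands C3, the imine carbon, which bears one hydrogen; and the imine nitrogen N9 bears the trimethylsilylmethyl group, in which a methylene carbon links N9 to a silicon atom with three methyl groups. The step drawn here, read from left to right, is a ring closure of an alpha-diazoimine to a 1,2,3-triazole.

The reactant is an open chain of five atoms, running N2, N8, C6, C3, N9, with N2 and N9 as its two ends. As drawn, C6 is double-bonded to N8 and N8 to N2, with the formal positive charge on N8 and the formal negative charge on N2. C3 is joined to C6 by a single bond and to N9 by a double bond. The one bond that forms is N9-N2, and it joins the two ends of the chain, so a ring closes. No bond breaks. The C3-C6 bond gains double-bond character. The N9-C3 bond, the imine double bond of the reactant, and the N8-N2 bond, part of the diazo group, both become bonds of the new ring. Neither the ester group nor the trimethylsilylmethyl group has a bond that changes. The product is a five-membered ring with no formal charges, made of three adjacent nitrogens and two carbons, in which N9 now has a bond to N2 and keeps its trimethylsilylmethyl group, C6 keeps the ester group and C3 keeps its hydrogen.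

The geometries come from B3LYP-D3(BJ)/def2-SVP; the barriers, electronic energies in the gas phase, count from the reactant at its lowest located minimum. This step's barrier reads 11.5 kcal/mol at M06-2X/def2-TZVP and 9.2 kcal/mol at ωB97M-V/def2-TZVP, a move by -2.3 kcal/mol. The 64 steps of its class computed alike show -2.4 kcal/mol in the median for that change, eight of ten between -3.0 kcal/mol and -1.9 kcal/mol: this step lies inside that span. In eight of ten or more of these steps the class's median, added to the barrier at M06-2X/def2-TZVP, gave the barrier at ωB97M-V/def2-TZVP to within 0.6 kcal/mol: on a next step of the class computed alike allow for that much. For this step the sum is 9.1 kcal/mol and the barrier at ωB97M-V/def2-TZVP 9.2 kcal/mol: 0.1 kcal/mol apart, within the allowance.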